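The bonds to be made and broken in this step are named by the atom labels of `C[N-:6][N+:9]#[C:4]c1ccc([N+](=O)[O-])cc1.Cl[C:1]#[CH:2]>>C[n:6]1[n:9][c:4](-c2ccc([N+](=O)[O-])cc2)[c:1](Cl)[cH:2]1`. As drawn, from left to right, this step is a 1,3-dipolar cycloaddition of a nitrile imine to an alkyne. Two bonds form, C4-C1 and N6-C2, and no atom leaves either molecule. The nitrile imine is a chain of three heavy atoms, N6, N9 and C4. N6 carries a methyl group and the formal negative charge. N9 carries the formal positive charge and stands in a triple bond to C4. C4 carries a phenyl ring with a nitro group in the para position. The partner is chloroacetylene, in which a triple bond joins C1, which carries chlorine, to C2, which carries hydrogen. C4-C1 forms between the carbon bearing the phenyl ring and the carbon bearing chlorine. N6-C2 forms between the nitrogen bearing the methyl group and the carbon bearing hydrogen. The product is a pyrazole, a five-membered ring of N6, N9, C4, C1 and C2. In its Kekulé form, C4-N9 and C1-C2 are double bonds, and neither nitrogen carries a formal charge. Chlorine on C1 stands next to the phenyl-bearing C4, and the hydrogen on C2 stands next to the methyl-bearing N6. No structure was relaxed in a solvent model: each such model acts on the gas-phase geometries as they are; the zero of every barrier is the separated molecules; one level serves throughout, B3LYP-D3(BJ)/def2-SVP, and the energies are electronic. The barrier of this step is 4.6 kcal/mol in the gas phase, 6.2 kcal/mol in a conductor-like polarizable continuum model of acetonitrile, a shift of +1.6 kcal/mol with the change of medium. In the class as counted, 341 steps, a median shift of +2.1 kcal/mol is found, and a span of +1.3 kcal/mol to +3.1 kcal/mol for eight of ten; this step is one of the counted; it lies within that span. If a further step of this class is in question, the class's rule gives that step's barrier in the conductor-like model of acetonitrile as the one in the gas phase plus 2.1 kcal/mol, in most cases within 1.0 kcal/mol (so far does the span reach from its median); the margin takes up the spread of the shift: how near a continuum model comes to a real solvent is another matter. Taking this step as the case, 4.6 kcal/mol plus 2.1 kcal/mol is 6.7 kcal/mol; in the conductor-like model of acetonitrile the calculation finds 6.2 kcal/mol; the gap, 0.5 kcal/mol, lies inside the margin; had nothing been added, 1.6 kcal/mol would lie between the two.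

How often such an estimate holds was counted on some computed cases of the class; for further cases it may hold less often.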